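Start with what you can read off the drawing, the groups at the reacting atoms: `C[C:6](C)=[O+:2][O-:5].C[SH:7]>>C[C:6](C)([O:2][OH:5])[S:7]C`. As drawn, from left to right, this step is an addition of the S-H bond of a single thiol molecule across a carbonyl oxide, computed in the gas phase. What sits on C6? Two methyl groups, and O2, joined to it by a double bond. O2 bears a formal positive charge and is bonded to O5, which bears a formal negative charge and has no other neighbour. That is the carbonyl oxide, `C[C:6](C)=[O+:2][O-:5]`. The thiol, `C[SH:7]`, has one methyl group on S7, and H7 is the other atom bonded to S7. And on the product side? You find a single neutral molecule, `C[S:7][C:6](C)(C)[O:2][OH:5]`, in which C6 has four neighbours: two methyl groups, O2 and S7. Which bonds are new? C6-S7 forms, and O5-H7 forms. Which bond is gone? S7-H7 breaks. Meanwhile C6-O2 drops to a single bond. Reaction energies are differences between the separate, relaxed molecules of the two sides; the comparison is of electronic energies in the gas phase; one set of geometries, optimised at B3LYP-D3(BJ)/def2-SVP, serves both levels. For this step the calculation gives a reaction energy of -34.9 kcal/mol at B3LYP/def2-SVP and of -41.5 kcal/mol at B3LYP-D3(BJ)/def2-SVP; that is a shift of -6.6 kcal/mol. Over 92 counted steps of this class, the shift has its median at -8.5 kcal/mol; -9.9 kcal/mol to -7.4 kcal/mol holds eight of ten; this step, one of those counted, lies over that span. Given a further step of the class, the reaction energy at B3LYP-D3(BJ)/def2-SVP is estimated as the one at B3LYP/def2-SVP less 8.5 kcal/mol; 1.4 kcal/mol is the margin, as far as that span reaches from the median; it is the shift's spread that the margin measures: how near either level comes to the true value is another matter. On this step: -34.9 kcal/mol less 8.5 kcal/mol gives -43.4 kcal/mol, where B3LYP-D3(BJ)/def2-SVP gives -41.5 kcal/mol, 1.9 kcal/mol away, outside the margin; the rule aside, 6.6 kcal/mol separates the value at B3LYP/def2-SVP from the value at B3LYP-D3(BJ)/def2-SVP.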